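The question is how high the barrier of the step from `C/[CH:4]=[C:3](\O)[CH:9]=O` to `C[C@@H:4]1[C:9](=O)[C@@H:3]1O` stands in two kinds of calculation on one set of geometries, where this step lies among steps of its class, and what allowance it gives for a next step of that class. As drawn, C3 carries a hydroxyl group and has the aldehyde carbon C9 as a neighbour, C4 is joined to C3 by the double bond and carries a methyl group and one hydrogen, and H9 is the aldehyde hydrogen on C9. This step is classed by the bonds that change in it: a carbon-carbon bond forms, a carbon-hydrogen bond forms, a carbon-hydrogen bond breaks and a carbon-carbon double bond becomes a single bond; the other members are steps that start from one molecule, taken from a public data set and computed anew, that share this pattern. Of a structure only the changing bonds, and which of them have an atom in common, decide on membership; 9 non-hydrogen atoms is the largest member's size. The reactant is an open-chain unsaturated aldehyde with four carbons in its chain and an enol unit at C3. C9-H9 breaks and C3-H9 forms in the same step, which hands the aldehyde hydrogen to the carbon bearing the hydroxyl group. C9-C4 forms as a new bond between the carbonyl carbon and the methyl-bearing alkene carbon, and C3-C4 drops to a single bond. At the transition state the reacting atoms form a ring of four atoms. The product is a cyclopropanone, with C3, C4 and C9 in a three-membered ring. C9 is now its ketone carbon, C3 bears the hydroxyl group and the former H9, and C4 bears the methyl group and its hydrogen. The geometries come from B3LYP-D3(BJ)/def2-SVP; the barriers, electronic energies in the gas phase, count from the minimum at the reactant end of the path. The barrier of this step: 92.1 kcal/mol at B3LYP/def2-SVP; 92.4 kcal/mol at B3LYP-D3(BJ)/def2-SVP; the move, +0.3 kcal/mol. That move has a median of +0.1 kcal/mol in its class (53 steps computed alike) and runs from -0.6 kcal/mol to +0.7 kcal/mol in eight of ten: this step lies inside that span. The class's median move, +0.1 kcal/mol, is small: what counts on a next step of this class computed alike is the allowance: the barrier at B3LYP/def2-SVP with the median added came within 0.7 kcal/mol of the barrier at B3LYP-D3(BJ)/def2-SVP in eight of ten or more of these steps. With nothing added this step's barriers at B3LYP/def2-SVP and at B3LYP-D3(BJ)/def2-SVP lie 0.3 kcal/mol apart; adding the median gives 92.2 kcal/mol and leaves 0.2 kcal/mol: within the allowance. This step is one of the 53 steps counted.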